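`C/[C:2](=[N:1]\N)[C@@:5](C)(O)[NH2:3]`

Start with the ring of four reacting atoms at the saddle point, C2, N1, C5 and N3, and with the reaction as drawn: `C/[C:2](=[N:1]\N)[C@@:5](C)(O)[NH2:3]>>C[C@@:2]1([NH2:3])[N:1](N)[C@@:5]1(C)O`. The steps classed with this one are steps that start from one molecule, taken from a public data set and computed anew; they share one pattern of bonds with it: two carbon-nitrogen bonds form, a carbon-nitrogen bond breaks and a carbon-nitrogen double bond becomes a single bond. For the class it counts which bonds change and which of them share an atom, nothing else in the molecule; no member has more than 10 non-hydrogen atoms. What do you have in the reactant? You have a neutral hydrazone with eight non-hydrogen atoms. C2 carries a methyl group and is double-bonded to N1, and N1 carries an amino group. C2 is also bonded to C5, a stereocentre that carries a methyl group, a hydroxyl group and N3, the nitrogen of a second amino group. Which bonds change between these labelled atoms? Two bonds form: C2-N3 and C5-N1. One bond breaks: C5-N3. C2-N1 drops to a single bond. What do you get? The product holds a three-membered ring of C2, N1 and C5, closed by the new bond C5-N1. C2 now bears the methyl group and the amino group of N3, and it is a stereocentre as drawn. N1 bears its amino group, and C5 bears the methyl and hydroxyl groups. In this class one molecule passes through the saddle point; level, geometries and harmonic frequencies: B3LYP-D3(BJ)/def2-SVP, gas phase; both barriers count from the minimum at the reactant end of the path. Zero-point energy is what a molecule's vibrations keep at absolute zero; a barrier takes in its change from starting point to saddle point. This step's barrier is 75.7 kcal/mol in electronic energy and 72.7 kcal/mol with zero-point energy: a correction of -3.0 kcal/mol. Counted over 97 of the class's steps, the correction has a median of -1.9 kcal/mol; the middle four fifths reach from -3.4 kcal/mol to -1.0 kcal/mol; the step told here lies inside that range. With only the electronic barrier of a further step in hand: take off 1.9 kcal/mol, keep 1.5 kcal/mol as margin; at least four of five counted steps lay inside. The rule's answer for this step is 73.8 kcal/mol, the calculated barrier 72.7 kcal/mol; they part by 1.1 kcal/mol: inside the margin.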